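How high is the barrier for this step? The answer starts from the drawing, which pairs a substituted cyclopentanone with a ruthenium hydride complex: `Cn1cnc(C[C@H]2CC[C:1](=[O:2])[C@@H]2[C@H](O)c2ccccc2)c1.[RuH:6]<-1<-2<-3<-4<-5<-6([O]CC[NH:3]6C)<-[cH]6[c]5(C)[cH]1[c]2([cH]3[c]46C)C>>Cn1cnc(C[C@H]2CC[C@H:1]([OH:2])[C@@H]2[C@H](O)c2ccccc2)c1.[Ru:6]<-1<-2<-3<-4<-56([N:3](C)CC[O]6)<-[cH]6[c]5(C)[cH]1[c]2([cH]3[c]64C)C`. The ketone ring has five members, its carbonyl is C1-O2, the ring carbon next to C1 carries a hydroxybenzyl group, and the ring carbon beyond that one carries a methylimidazolylmethyl group. The neural network potential OrbMol v2 supplied both energies and geometries. In the starting complex Ru6 holds mesitylene and an amino alkoxide. The alkoxide oxygen, its ethylene link, N3 and Ru6 make a five-membered chelate ring, and N3 also carries a methyl group. H6 sits on Ru6 and H3 sits on N3. In kind, the step is a transfer of two hydrogens, one from ruthenium and one from nitrogen, to a carbonyl group. By the drawing, C1-H6 and O2-H3 form while Ru6-H6 and N3-H3 break. After the step the ketone ring is a cyclopentanol with C1 as a new stereocentre, both side groups stay in place, and N3 remains on Ru6 as an amide nitrogen inside the same chelate ring. This is one step of the cycle, from a complex taken as already formed. The two molecules lie together as one complex at the start and at the end.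

Does the hydride cross alone, with a stop before the proton follows, or do both hydrogens cross in one stretch? The path runs through to the alcohol, and it is less sure that no ion pair, with the hydride alone moved, lies on the way behind a saddle point of its own. How far has each hydrogen travelled at the saddle point, and how straight is each path? No bond lengths are given for the start and the end, as too few were checked. At the transition state the hydride lies nearer to carbon than to the metal but still bridges both, and the proton is on the move. At the saddle point C1-H6 is 1.20 Å, and Ru6-H6 measures 1.91 Å in the transition state. O2-H3 comes to 1.33 Å at the saddle point, and at the transition state N3-H3 comes to 1.17 Å. The angle Ru6-H6-C1 is 156° at the transition state, and the angle N3-H3-O2 measures 170° in the transition structure. What happens to the carbonyl and to the Ru6-N3 link meanwhile? O2-C1 reads 1.33 Å in the transition structure, and at the transition state Ru6-N3 comes to 2.10 Å.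

How much energy does the crossing take? OrbMol v2 approximates ωB97M-V/def2-TZVPD; a small network taught at that level on like steps corrected the electronic energies. Zero-point energy is left out of the electronic energies, and a hydrogen moves in this step. Gas-phase electronic energy is meant, measured from the first minimum. The step has to cross a barrier of 17.1 kcal/mol. One conformer and arrangement of the partners was followed, and a lower one is not ruled out. Where does the end lie against the start? The step ends 3.9 kcal/mol above its start.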